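Which bonds change in this step, and what barrier does the calculation give for it? As drawn, in `C/[C:1](C[C@H:8](N)[CH:5]=O)=[CH:3]\N>>C[C@:1]1([C@@H:3](N)[CH:5]=O)C[C@@H:8]1N`, an amino group stands on C3 and another on C8, and C5 is the carbon of an aldehyde group. Its class: steps of two public data sets, computed anew, in which bonds between the same elements form, break and change their order in the same pattern.

The reactant is a branched open chain. C1 carries a methyl group and is joined by a double bond to C3, and C3 bears one hydrogen and its amino group, an enamine unit. An unlabelled methylene carbon links C1 to C8. C8 carries one hydrogen, its amino group and the aldehyde carbon C5, and C5 bears one hydrogen and a doubly bonded oxygen. C1 and C3 each have three neighbours, C8 has four and C5 has three. The chain is drawn with a defined geometry at the C1-C3 double bond and a defined configuration at C8.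

Two bonds form: C8-C1 and C5-C3. One bond breaks: C8-C5. C1-C3 drops to a single bond. C8 thus exchanges C5 for C1 as a partner, and C5 exchanges C8 for C3. No bond to nitrogen, to oxygen or to hydrogen changes as drawn, and the methylene carbon keeps both its carbon neighbours. At the saddle point the reacting atoms C1, C3, C5 and C8 form a ring of four atoms.

The product is a cyclopropane: its new three-membered ring holds C1, C8 and the methylene carbon. C1 now bears the methyl group and C3, and C3 now bears the aldehyde group beside its amino group. C1, C3 and C8 are all drawn as stereocentres.

Barriers from the minimum at the reactant end of the path, in electronic energy, in the gas phase, on geometries optimised at B3LYP-D3(BJ)/def2-SVP. The barrier of this step: 63.0 kcal/mol at M06-2X/def2-TZVP; 62.7 kcal/mol at ωB97M-V/def2-TZVP; the move, -0.3 kcal/mol. The class's own record, 256 steps computed alike: a median move of +0.8 kcal/mol, eight of ten from -0.4 kcal/mol to +2.1 kcal/mol: this step lies inside that span. For a next step of this class computed alike: add the class's median to the barrier at M06-2X/def2-TZVP and allow for 1.3 kcal/mol: in eight of ten or more of these steps the sum lay that near the barrier at ωB97M-V/def2-TZVP. For this step too the sum came within the allowance: 63.8 kcal/mol, 1.1 kcal/mol from its barrier at ωB97M-V/def2-TZVP; without the median added the miss is 0.3 kcal/mol; this step is itself among the 256 steps counted.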